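Five atoms make up the ring in which the bonds change. Three come from the diazo compound `C[CH:8]=[N+:7]=[N-:9]`: C8, which carries the methyl group and one hydrogen, the inner N7 and the terminal N9. Two come from the alkyne `C[Si](C)(C)OC[C:6]#[CH:1]`: C6, which carries the methylene arm with the trimethylsilyl ether, and C1, which carries a single hydrogen. As drawn, N7 bears a formal positive charge and N9 a formal negative one.

Which end of the diazo compound meets which end of the alkyne? The ring can close in two ways. One way joins C8 to the substituted carbon C6 and N9 to C1: `C[CH:8]=[N+:7]=[N-:9].C[Si](C)(C)OC[C:6]#[CH:1]>>C[Si](C)(C)OC[C:6]1=[CH:1][N:9]=[N:7][C@@H:8]1C`. This route is the substituted carbon at carbon path, and its product is `C[C@H:8]1[N:7]=[N:9][CH:1]=[C:6]1CO[Si](C)(C)C`. The other way joins C8 to C1 and N9 to C6: `C[CH:8]=[N+:7]=[N-:9].C[Si](C)(C)OC[C:6]#[CH:1]>>C[Si](C)(C)OC[C:6]1=[CH:1][C@@H:8](C)[N:7]=[N:9]1`. This route is the substituted carbon at nitrogen path, and its product is `C[C@@H]1C=C(CO[Si](C)(C)C)N=N1`.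

What do the two ways share? Each makes two new bonds. In both products C8-N7 drops to a single bond, and the triple bond between C6 and C1 ends up as a double bond. Each product is a ring of five atoms with a double bond between the two nitrogens. Throughout, by bond order is meant the Wiberg bond order in the IAO basis, at B3LYP-D3(BJ)/def2-SVP. Three matters stay open for each path: how long are the new bonds at the transition state, how far has each of them come, and how high is the barrier?

Take the substituted carbon at carbon path. How long are its two new bonds? The optimised structure has lengths of 2.25 Å for C8-C6 and 2.35 Å for N9-C1 at the transition state of the substituted carbon at carbon path. And how far has each come? C8-C6 stands at 29% of its change in bond order, and N9-C1 stands at 22% of its change in bond order.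

Now turn to the substituted carbon at nitrogen path, where C6 and C1 have exchanged their partners. Here the calculation finds lengths of 2.23 Å for C8-C1 and 2.40 Å for N9-C6 at the transition state of the substituted carbon at nitrogen path. What of the progress of these two bonds? C8-C1 stands at 30% of its change in bond order, and N9-C6 stands at 20% of its change in bond order.

How high does each transition state stand? Both paths begin from the same two molecules. Energies are given in electronic energy at ωB97M-V/def2-TZVP//B3LYP-D3(BJ)/def2-SVP in the gas phase and a barrier is counted from the separated molecules, unless something else is named. Between the two paths, from the substituted carbon at nitrogen path to the substituted carbon at carbon path the barrier in electronic energy above the separated molecules at ωB97M-V/def2-TZVP//B3LYP-D3(BJ)/def2-SVP in the gas phase goes up by 1.3 kcal/mol, from 12.0 kcal/mol to 13.3 kcal/mol.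

Which path does that gap put ahead? The substituted carbon at nitrogen path is favoured over the substituted carbon at carbon path, of the paths computed.

Where do the two transition states stand along their paths? The transition state is early in both paths.

What of the two products? They differ in the neighbours of the carbon with the arm: C6 is joined to C8 in one ring and to N9 in the other. The reaction energy in electronic energy between the separate, relaxed molecules of the two sides at ωB97M-V/def2-TZVP//B3LYP-D3(BJ)/def2-SVP in the gas phase on the substituted carbon at carbon path, -60.0 kcal/mol, is higher than that on the substituted carbon at nitrogen path, -61.2 kcal/mol.

A last comparison of the two barriers remains. The barrier in electronic energy above the separated molecules at B3LYP-D3(BJ)/def2-SVP in the gas phase on the substituted carbon at nitrogen path, 8.6 kcal/mol, and that on the substituted carbon at carbon path, 9.0 kcal/mol, are about the same.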